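Here is the step I am stuck on, `COC(=O)[C:6]1=[CH:7][C@H:8]2[C@@H]([Se]C)C[C@@H:2]1[O:9][C:5]2=O>>COC(=O)[C:6]1=[CH:2]C[C@H]([Se]C)[CH:8]=[CH:7]1.O=[C:5]=[O:9]`: which bonds change, in what sequence, and how high is the climb?

Let us begin with what sits on the reacting atoms. C6 carries the ester group and is joined by a double bond to C7, which carries one hydrogen. C8 stands next to C7, and on its other side lies the carbon that bears the methylseleno group. A methylene group links that carbon to C2. O9 joins C2 to C5, and C5 carries a carbonyl oxygen and is bonded to C8, so a lactone bridge spans C2 and C8.

As drawn, from left to right, this step is a retro-Diels-Alder loss of carbon dioxide from the bicyclic adduct of a 2-pyrone and an alkene.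

Two bonds break, C8-C5 and C2-O9. In the drawn product, C8-C7 rises to a double bond, C6-C2 rises to a double bond, and C7-C6 drops to a single bond. O9-C5 rises to a double bond in the departing carbon dioxide.

Now think about what the structures alone suggest. The forecaster reasoned that one transition state and no intermediate would lie on the way, so the path would run in one stage. Stretching C2-O9 should build positive charge at C2, with negative charge growing on the departing oxygen. The forecaster reasoned that C8-C5 would give way easily only once a pi system at C7-C8 could receive the electrons. So the forecaster expected C2-O9 to run ahead of C8-C5. The transition state should lie roughly midway between reactant and product. The forecaster reasoned that the gain of a conjugated diene and of carbon dioxide would keep the barrier in check.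

Now we can walk along the path. The level is B3LYP-D3(BJ)/def2-SVP in the gas phase and the energies are given in electronic energy, unless something else is named; a barrier is counted from the minimum at the reactant end of the path. Also, bond orders are Wiberg bond orders in the IAO basis and charges are IAO charges.

Keep your eye on C8-C5 and C2-O9: 24% into the stretch of the path in which the bonds change, the electronic energy at B3LYP-D3(BJ)/def2-SVP in the gas phase stands at 21.0 kcal/mol above the minimum at the reactant end of the path; C8-C5 is 1.61 Å long (bond order 0.83), C2-O9 is 1.86 Å long (0.63).

Where does the transition state lie? The transition state comes at 50% of the stretch of the path in which the bonds change. The blind forecast that the transition state would be central holds: judged by how far the bond changes have come at the transition state, 53% on average (under 40% early, over 60% late), the transition state is central; the per cent of the stretch says where it lies on the way, which is another measure.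

How high is that saddle point? The calculation gives a barrier in electronic energy above the minimum at the reactant end of the path at ωB97M-V/def2-TZVP//B3LYP-D3(BJ)/def2-SVP in the gas phase that comes to 36.3 kcal/mol. Beside it stands a barrier in electronic energy above the minimum at the reactant end of the path at B3LYP-D3(BJ)/def2-SVP in the gas phase that comes to 29.6 kcal/mol. The blind forecast of 31.0 kcal/mol for the barrier in electronic energy above the minimum at the reactant end of the path at B3LYP-D3(BJ)/def2-SVP in the gas phase came out 1.4 kcal/mol too high, which counts as a hit.

And do C2-O9 and C8-C5 change together or one after the other? The blind forecast that C2-O9 would change before C8-C5 along the path holds: along the path C8-C5 lags behind C2-O9. To put positions on that, C2-O9 reaches half of its change at 39% of the stretch of the path in which the bonds change, and C8-C5 reaches half of its change at 56% of that stretch.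

Now the profile of the bond changes. The blind forecast that the path would run in one stage holds: along the path the bonds change in one stage.

Look once more at C8-C5 and C2-O9: 75% into the stretch of the path in which the bonds change, the electronic energy at B3LYP-D3(BJ)/def2-SVP in the gas phase stands at 20.4 kcal/mol above the minimum at the reactant end of the path; C8-C5 is 2.12 Å long (bond order 0.22), C2-O9 is 2.30 Å long (0.08).

At 75% of that stretch the path is not yet at its end: the energy there lies 32.3 kcal/mol above the minimum at the product end of the path. The step as a whole comes out with a reaction energy in electronic energy between the minima at the two ends of the path at B3LYP-D3(BJ)/def2-SVP in the gas phase that comes to -11.9 kcal/mol.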